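What could the forecaster see, and what not? It saw the two structures, `C=[N:6][C@H:7](N)[C:3](C)(O)[OH:5]` and `C=[N:6][C@@:3](C)(O)[C@H:7](N)[OH:5]`, the bonds that change, and the method to be used. It saw no energy, no length and no bond order. Anyone can read the following off the drawings. N6, the nitrogen of the imine group, sits on C7 in the reactant and on C3 in the product. O5, one hydroxyl oxygen, sits on C3 in the reactant and on C7 in the product. C3-N6 forms and C7-O5 forms, while C3-O5 breaks and C7-N6 breaks. C3 and C7 stay joined throughout, and with N6 and O5 they make up the ring of four reacting atoms.

How did the forecast get from there to a barrier? The forecaster reasoned that two groups would have to cross over the same carbon-carbon bond in opposite directions at once. It reasoned that neither migrating group had a stabilised cationic centre to make its shift easy, so the barrier should be high. The forecaster thought that the diol on C3 and the amine on C7 could feed some electron density into the reacting carbons. It thought that the imine nitrogen should migrate reasonably well, and that this would take something off the barrier.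

Where along the way would the saddle point lie? The forecaster argued that reactant and product should lie close in energy, since the same set of bonds is merely redistributed between two similar carbons. A nearly neutral exchange should then have its transition state near the midpoint, and the guess was central. The forecaster expected C7-N6 to be stretched to a bridging distance. It expected C7-O5 to stand slightly further out, because it judged bridging contacts of carbon with oxygen to be the looser kind.

What has to be known to test this? The geometry comes before anything else. The optimised saddle point has a single imaginary frequency of 730i cm-1. For the nitrogen that leaves C7, the starting value is C7-N6 at 1.46 Å at the reactant end of the path, and the saddle point has C7-N6 at 2.06 Å at the transition state. On that distance, the forecast of 1.95 Å for C7-N6 was 0.11 Å too short, which counts as a hit. The oxygen arriving at the same carbon ends with C7-O5 at 1.41 Å at the product end of the path, and on the way there the structure shows C7-O5 at 1.91 Å at the transition state. The forecast of 2.00 Å for C7-O5 was 0.09 Å too long, which counts as a hit. The guess that C7-O5 would stand further out than C7-N6 did not hold, however: C7-O5 is the shorter contact at the saddle point. What of the two contacts at C3? There the calculation finds C3-N6 at 2.45 Å and C3-O5 at 2.16 Å.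

Lengths alone do not tell how much bonding is left, and a second scale is needed: the bond orders are of Wiberg's kind, in the IAO basis and the charges are IAO charges, at B3LYP-D3(BJ)/def2-SVP. On this scale C3-O5 has covered 82% of the way to its product bond order at the transition state, and C7-N6 has covered 64% of the way to its product bond order. For the two new bonds, C7-O5 has covered 38% of the way to its product bond order, and C3-N6 has covered 14% of the way to its product bond order. Across the ring, the four forming and breaking bonds have made 50% of their change in bond order on average. Concerning the place of the saddle point on the path, the blind forecast that the transition state would be central holds: the saddle point is central.

How high is it? A convention has to be fixed before that question can be put: unless something else is named, an energy here is an electronic energy at ωB97M-V/def2-TZVP on geometries from B3LYP-D3(BJ)/def2-SVP in the gas phase, and a barrier is counted from the minimum at the reactant end of the path. The two ends of the path are separated by a reaction energy in electronic energy between the minima at the two ends of the path at ωB97M-V/def2-TZVP//B3LYP-D3(BJ)/def2-SVP in the gas phase that comes to -3.6 kcal/mol. Between them stands a barrier in electronic energy above the minimum at the reactant end of the path at ωB97M-V/def2-TZVP//B3LYP-D3(BJ)/def2-SVP in the gas phase that comes to 85.7 kcal/mol. Set against this, the blind forecast of 52.0 kcal/mol for the barrier in electronic energy above the minimum at the reactant end of the path at ωB97M-V/def2-TZVP//B3LYP-D3(BJ)/def2-SVP in the gas phase was 33.7 kcal/mol too low.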